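`FC(F)[C:4]([O:9][CH2:3][CH:2]=[CH2:7])=[S:8]>>FC(F)[C:4](=[O:9])[S:8][CH2:7][CH:2]=[CH2:3]`

`CC(C)[C:4]([O:9][CH2:3][CH:2]=[CH2:7])=[S:8]>>CC(C)[C:4](=[O:9])[S:8][CH2:7][CH:2]=[CH2:3]`

As drawn, from left to right, either reaction is a [3,3] rearrangement of an O-allylic thiono compound to the S-allylic thiolo compound, drawn as one step.

The single change between the two structures is the group on C4: a difluoromethyl group in the difluoromethyl member, an isopropyl group in the isopropyl member. Each reactant holds an allyl unit of C3, C2 and C7, joined through C3 to O9; O9 is bonded to C4, and C4 carries a double bond to S8. The atoms S8, C4, O9, C3, C2 and C7 make up a chain of six atoms. In both members the S8-C7 bond forms and the O9-C3 bond breaks; C4-O9 rises to a double bond, S8-C4 drops to a single bond, C3-C2 rises to a double bond and C2-C7 drops to a single bond. C4, the atom bearing the varied group, keeps S8 and O9 as its neighbours and takes part in neither the bond that forms nor the bond that breaks; those two bonds lie at S8 and O9, next to it. Each product has the allyl unit on S8, attached through C7.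

The level and the medium stay the same throughout: B3LYP-D3(BJ)/def2-SVP, in the gas phase; which barrier is the lower is said only for gaps over 1.0 kcal/mol; for either member a barrier is the height above the reactant at its lowest located minimum; both kinds of energy rest on the geometries computed at B3LYP-D3(BJ)/def2-SVP, and the harmonic frequencies are computed there too; the free energies are for 298.15 K, each molecule taken as an ideal gas at 1 atm. The members are compared by their chair transition states, and the boat ones are left out.

The difluoromethyl member comes to a barrier of 25.9 kcal/mol in electronic energy, the isopropyl member to one of 30.1 kcal/mol; the gap is 4.2 kcal/mol, and the lower barrier is the difluoromethyl member's.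

In free energy one finds a barrier of 26.1 kcal/mol for the difluoromethyl member and of 28.8 kcal/mol for the isopropyl member; the gap is 2.7 kcal/mol, and the lower barrier is the difluoromethyl member's.

The change from electronic energy to free energy moves the difluoromethyl member's barrier by +0.2 kcal/mol and the isopropyl member's by -1.3 kcal/mol; the isopropyl member's barrier less the difluoromethyl member's makes a gap of +4.2 kcal/mol before the change and of +2.7 kcal/mol after, a move of 1.5 kcal/mol.

For the 155 pairs counted in this class, which 135 reactions make up, the same change of the kind of energy moves a barrier by 0.8 kcal/mol in the median and a pair's gap by 0.6 kcal/mol, sizes without sign; eight of ten gaps move by 1.1 kcal/mol or less; counted over the 83 pairs whose gap is called in electronic energy: the same order in free energy in 65, the other order in none, too close to call in 18; the count takes in this pair too.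

If a further pair of this class is in question, the gap in free energy is estimated as the gap in electronic energy, plus or minus 1.1 kcal/mol in eight cases of ten; a barrier by itself moves by 0.8 kcal/mol in the median, more than a gap (0.6 kcal/mol) but less than twice as far; these numbers leave aside how near the harmonic treatment comes to the truth.

This pair's own move of the gap, 1.5 kcal/mol, lies beyond the 1.1 kcal/mol that covers eight cases of ten; the order of the two holds, with the difluoromethyl member the lower in electronic energy as in free energy.

How often such an estimate holds was counted on some computed cases of the class; for further cases it may hold less often.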